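`O=[C:4]1[CH:6]=[CH:5][C@@H:8]1O`

One bond has to break: C8-C4, the ring bond that joins the carbon bearing the hydroxyl group to the carbonyl carbon. No bond forms. The reactant is `O=[C:4]1[CH:6]=[CH:5][C@@H:8]1O`, a ring of four carbon atoms, and the product is the open chain `O=[C:4]=[CH:6]/[CH:5]=[CH:8]/O`; the whole change is `O=[C:4]1[CH:6]=[CH:5][C@@H:8]1O>>O=[C:4]=[CH:6]/[CH:5]=[CH:8]/O`.

What else changes in the drawing? C8-C5 rises to a double bond. C5-C6 drops to a single bond. C4-C6 rises to a double bond, so C4 ends up doubly bonded both to its oxygen and to C6. The four carbon atoms C4, C6, C5 and C8 carry the whole event, and at the transition state the reacting atoms form a ring of four atoms.

Three things are open. How high is the climb? Where on the way does the top lie? And how long is C8-C4, and how strong, at the places where the path can be inspected?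

Two conventions are needed for reading what comes. For energies, barriers are counted from the minimum at the reactant end of the path; unless something else is named they are given in electronic energy, in the gas phase, at B3LYP-D3(BJ)/def2-SVP. For the bonds, bond orders are Wiberg bond orders in the IAO basis and charges are IAO charges.

Does the path pass through any resting place between ring and chain? In the calculation, the path has a single stage.

Now walk from the ring toward the chain and keep an eye on the bond between the hydroxyl-bearing carbon and the carbonyl carbon. At the opening part of the walk, 24% into the stretch of the path in which the bonds change, the electronic energy at B3LYP-D3(BJ)/def2-SVP in the gas phase stands at 9.1 kcal/mol above the minimum at the reactant end of the path; C8-C4 is 1.76 Å long (bond order 0.77).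

Where is that bond midway between whole and gone? By its computed bond order, C8-C4 is half changed at 56% of the stretch of the path in which the bonds change.

Where is the top of the path? The calculation finds that the transition state lies at 59% of that stretch. As a description of the saddle point, judged by how far the bond changes have come, the transition state is central.

How high is that top? The ring opening has a barrier of 20.1 kcal/mol in electronic energy above the minimum at the reactant end of the path at B3LYP-D3(BJ)/def2-SVP in the gas phase. A single-point energy on the same geometries yields a barrier of 24.4 kcal/mol in electronic energy above the minimum at the reactant end of the path at ωB97M-V/def2-TZVP//B3LYP-D3(BJ)/def2-SVP in the gas phase.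

What is left of the ring bond close to the chain end of the walk? The thing to look at is again the distance between C8 and C4 and the bond order that goes with it, along with the energy that the molecule still holds there. Computed for that place, 96% into the stretch of the path in which the bonds change, the electronic energy at B3LYP-D3(BJ)/def2-SVP in the gas phase stands at 6.6 kcal/mol above the minimum at the reactant end of the path; C8-C4 is 2.44 Å long (bond order 0.10).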